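`CCC[n:4]1[n:9][c:3](-c2ccccc2)[o:6][c:8]1=O`

The question is how high the barrier of this step is and how that number depends on the way it is quoted. A propyl group sits on N4 and a phenyl group sits on C3. C8 bears a carbonyl oxygen and stands between N4 and O6, while N9 links N4 to C3. The reactant `CCCn1nc(-c2ccccc2)oc1=O` holds a five-membered ring. The step as drawn is `CCC[n:4]1[n:9][c:3](-c2ccccc2)[o:6][c:8]1=O>>CCC[N-:4][N+:9]#[C:3]c1ccccc1.O=[C:8]=[O:6]`. The step drawn here, read from left to right, is a loss of carbon dioxide from a 1,3,4-oxadiazol-2(3H)-one to a nitrile imine. Two bonds break, C3-O6 and N4-C8, and C8 leaves with O6 and the carbonyl oxygen as carbon dioxide. The atoms N4, N9 and C3 remain as a chain with the propyl group at one end and the phenyl group at the other.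

From these structures one would expect both breaking bonds to be fairly strong single bonds that must stretch considerably before the carbon dioxide can straighten. The forecaster reasoned that the phenyl group on C3 should help by conjugating with the developing dipole. The forecaster argued that the dipole would be a high-energy species and that the ring would lose a stabilisation of its own. The energy change should then be clearly uphill even with carbon dioxide released.

How high, then, is the saddle point? What follows is electronic energy at ωB97M-V/def2-TZVP on geometries from B3LYP-D3(BJ)/def2-SVP in the gas phase wherever nothing else is named, with each barrier counted from the minimum at the reactant end of the path. The calculation gives a barrier of 60.1 kcal/mol in electronic energy above the minimum at the reactant end of the path at ωB97M-V/def2-TZVP//B3LYP-D3(BJ)/def2-SVP in the gas phase. The blind forecast of 42.0 kcal/mol for the barrier in electronic energy above the minimum at the reactant end of the path at ωB97M-V/def2-TZVP//B3LYP-D3(BJ)/def2-SVP in the gas phase lies 18.1 kcal/mol under the calculated value.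

Turning to the level of theory, with the saddle point and the minima on both sides kept as optimised at B3LYP-D3(BJ)/def2-SVP, the barrier in electronic energy above the minimum at the reactant end of the path in the gas phase comes to 54.0 kcal/mol at B3LYP-D3(BJ)/def2-SVP, 54.6 kcal/mol at B3LYP-D3(BJ)/6-31G(d), 51.4 kcal/mol at B3LYP-D3(BJ)/def2-TZVP, 59.1 kcal/mol at ωB97X-D/def2-TZVP and 60.1 kcal/mol at ωB97M-V/def2-TZVP. Set against the geometry's own level, in electronic energy in the gas phase, the change from B3LYP-D3(BJ)/def2-SVP to B3LYP-D3(BJ)/6-31G(d)//B3LYP-D3(BJ)/def2-SVP moves the barrier, counted from the minimum at the reactant end of the path, by 0.6 kcal/mol, which counts as about the same. Next, in electronic energy in the gas phase, the change from B3LYP-D3(BJ)/def2-SVP to B3LYP-D3(BJ)/def2-TZVP//B3LYP-D3(BJ)/def2-SVP lowers the barrier, counted from the minimum at the reactant end of the path, by 2.7 kcal/mol. Then, in electronic energy in the gas phase, the change from B3LYP-D3(BJ)/def2-SVP to ωB97X-D/def2-TZVP//B3LYP-D3(BJ)/def2-SVP raises the barrier, counted from the minimum at the reactant end of the path, by 5.1 kcal/mol.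

Continuum models of a solvent come last. The first entry is this one: going from the gas phase to a conductor-like polarizable continuum model of acetonitrile at B3LYP-D3(BJ)/def2-SVP, in electronic energy, lowers the barrier, counted from the minimum at the reactant end of the path, by 4.1 kcal/mol. With the second model of that solvent, going from the gas phase to the SMD (solvation model based on density) continuum model of acetonitrile at B3LYP-D3(BJ)/def2-SVP, in electronic energy, lowers the barrier, counted from the minimum at the reactant end of the path, by 3.3 kcal/mol. A second solvent comes next, and going from the gas phase to a conductor-like polarizable continuum model of toluene at B3LYP-D3(BJ)/def2-SVP, in electronic energy, lowers the barrier, counted from the minimum at the reactant end of the path, by 2.1 kcal/mol. With its other model, going from the gas phase to the SMD (solvation model based on density) continuum model of toluene at B3LYP-D3(BJ)/def2-SVP, in electronic energy, lowers the barrier, counted from the minimum at the reactant end of the path, by 1.5 kcal/mol.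

There remains the question of where the step leads. The step has a reaction energy of 42.5 kcal/mol in electronic energy between the minima at the two ends of the path at B3LYP-D3(BJ)/def2-SVP in the gas phase. It also has a reaction energy of 49.0 kcal/mol in electronic energy between the minima at the two ends of the path at ωB97M-V/def2-TZVP//B3LYP-D3(BJ)/def2-SVP in the gas phase. The blind forecast of 27.0 kcal/mol for the reaction energy in electronic energy between the minima at the two ends of the path at ωB97M-V/def2-TZVP//B3LYP-D3(BJ)/def2-SVP in the gas phase lies 22.0 kcal/mol under the calculated value.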